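Notes to self on the ring closure of `C[C:6](C/[CH:8]=[CH:3]\N)=[C:9]=O` to `C[C@@:6]12C[C@@H:8]1[C@H:3](N)[C:9]2=O`.

Start with what sits where. C6 is the substituted carbon of the ketene unit: it carries a methyl group, a methylene group, and the double bond to C9. C9 is the ketene carbon that also holds the oxygen. The methylene group on C6 leads on to C8, which is one end of an alkene. The other alkene end, C3, carries the amino group, and the double bond is drawn cis. So ketene and alkene are tied into one chain by a single methylene link.

In the product C9 is a ketone carbon inside a four-membered ring made of C6, C8, C3 and C9. C6, the methylene carbon and C8 make up a three-membered ring that shares the C6-C8 edge with the four-membered one. C6 keeps its methyl group and C3 keeps its amino group.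

Bonds, read off the drawings: C6-C8 forms. C3-C9 forms. C6-C9 drops to a single bond. C3-C8 drops to a single bond. The reacting atoms make a ring of four atoms at the transition state.

Open questions for the walk along the path. Where do the four atoms stand near the start of the stretch in which the bonds change, and what is the energy there? Where in that stretch does the transition state lie? How long are the two new bonds there? Do they change together or one after the other? How high is the barrier?

Conventions, so that I do not have to look them up again: energies are given in electronic energy at B3LYP-D3(BJ)/def2-SVP in the gas phase, unless something else is named, and a barrier is counted from the minimum at the reactant end of the path. Also, the bond orders are of Wiberg's kind, in the IAO basis and the charges are IAO charges.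

Now the reactant end. The things to look at are the two carbon-carbon distances that will become bonds, and the energy that goes with them. The calculation gives that at 2% of the stretch of the path in which the bonds change the electronic energy at B3LYP-D3(BJ)/def2-SVP in the gas phase is 18.4 kcal/mol above the minimum at the reactant end of the path, with C6-C8 at 2.27 Å (bond order 0.02), C3-C9 at 2.38 Å (0.09).

Next stop is the transition state. Same two distances and the same two bond orders are worth watching, read side by side with the values above. For the location, the transition state comes at 34% of the stretch of the path in which the bonds change. There the calculation gives that at 34% of the stretch of the path in which the bonds change the electronic energy at B3LYP-D3(BJ)/def2-SVP in the gas phase is 36.8 kcal/mol above the minimum at the reactant end of the path, with C6-C8 at 2.14 Å (bond order 0.26), C3-C9 at 1.82 Å (0.54).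

Now the barrier question. The climb comes out as a barrier of 36.8 kcal/mol in electronic energy above the minimum at the reactant end of the path at B3LYP-D3(BJ)/def2-SVP in the gas phase. A single-point energy on the same geometries gives a barrier of 38.4 kcal/mol in electronic energy above the minimum at the reactant end of the path at ωB97M-V/def2-TZVP//B3LYP-D3(BJ)/def2-SVP in the gas phase.

What remains is the question of sequence for the two new bonds. Is the closure split into separate stages? The calculation finds that along the path the bonds change in one stage. Within that, along the path C3-C9 changes before C6-C8.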